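Which bonds have to be made and which broken in `COc1ccc(-[c:5]2[n:7][n:3](C)[c:1](=O)[o:8]2)cc1>>COc1ccc([C:5]#[N+:7][N-:3]C)cc1.O=[C:1]=[O:8]`, and what does each molecule look like around them?

Two bonds have to break, C5-O8 and N3-C1. The step drawn here, read from left to right, is a loss of carbon dioxide from a 1,3,4-oxadiazol-2(3H)-one to a nitrile imine. Let us take the left side atom by atom. The reactant holds a five-membered ring that runs C5, N7, N3, C1, O8 and closes back on C5. C5 carries a para-methoxyphenyl group. N3 carries a methyl group and stands between N7 and C1. C1 carries a carbonyl oxygen outside the ring, and its ring neighbours are N3 and O8. Cutting C5-O8 and N3-C1 opens the ring in two places and divides it into a fragment of three ring atoms, C5, N7 and N3, and a fragment of two, C1 and O8. No bond is made between atoms that start apart. The fragment of two ring atoms, with the carbonyl oxygen on C1, is carbon dioxide, `O=[C:1]=[O:8]`, in which C1-O8 rises to a double bond. The other product is the open chain `C[N-:3][N+:7]#[C:5]c1ccc(OC)cc1`, with N7 in the middle of the three atoms C5, N7 and N3. It is drawn with a triple bond between C5 and N7, a positive formal charge on N7 and a negative formal charge on N3.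

The level is B3LYP-D3(BJ)/def2-SVP throughout, and the kind of energy is electronic; the structures are the gas-phase ones throughout, and a solvent model is laid on them in single-point calculations; the zero of every barrier is the reactant at its lowest located minimum. The barrier of this step is 53.3 kcal/mol in the gas phase, 50.5 kcal/mol in a conductor-like polarizable continuum model of toluene, a shift of -2.8 kcal/mol with the change of medium. Among the steps counted for the class, 111 in all, the median shift of the barrier is -2.1 kcal/mol; eight of ten lie between -2.8 kcal/mol and -1.4 kcal/mol; this step is one of the counted; it lies at the lower edge of that span. As for a further step of this class, take 2.1 kcal/mol off its barrier in the gas phase to estimate the one in the conductor-like model of toluene, in most cases within 0.7 kcal/mol (so far does the span reach from its median); the margin is on the shift alone, not on how true the continuum model is. Carried out on this step, the rule gives 53.3 kcal/mol less 2.1 kcal/mol, that is 51.2 kcal/mol, and the calculation in the conductor-like model of toluene has 50.5 kcal/mol, and that leaves 0.7 kcal/mol, inside the margin; with nothing taken off the gap would be 2.8 kcal/mol.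

How often such an estimate holds was counted on some computed cases of the class; for further cases it may hold less often.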